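How high is the barrier when this nickel alkyl passes a hydrogen to its metal? Here is the step, from start to end: `[Ni:3]([CH2:1][CH2:6]c1ccc(cc1-c1oc2cccnc2n1)NC(c1ccno1)=O)(<-[C:5]1N(C=CN1C(C)C)C(C)C)[Br:4]>>[NiH:3]<-1(<-[CH2:1]=[CH:6]1c1c(cc(cc1)NC(=O)c1ccno1)-c1nc2c(cccn2)o1)(<-[C:5]1N(C=CN1C(C)C)C(C)C)[Br:4]`. In kind, the step is a beta-hydride elimination at nickel. At the start, Ni3 carries a chain through C1, and the neighbouring C6 bears H6 and an aryl ring. That ring holds a fused oxazole and pyridine unit on one carbon and, further round, an amide nitrogen acylated by an isoxazole. Both groups ride along untouched from start to end. A neural network potential named OrbMol v2 gave energies and structures. Now turn to the metal itself. At the start Ni3 holds a diisopropyl imidazolylidene carbene and bromide. The carbene carbon carries the label C5, and the bromide is Br4. In the drawing Ni3-H6 forms, and C6-H6 breaks; C6 joins Ni3 as part of the bound alkene.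

The drawing leaves some questions open. Is H6 already in touch with the metal before the step begins? At the start H6 and C6 are held by Ni3 in an agostic contact, which the drawing leaves out. Which ligands stand across the metal from which? At the start C1 stands across Ni3 from C5, at the end the former H6 from Br4, and no rearranged form was computed. What spin state does the complex carry? The complex was taken as a singlet throughout.

How far along is the hydrogen transfer at the start? In the first minimum C6-H6 comes to 1.22 Å, and in the first minimum Ni3-C6 is 2.12 Å. In the first minimum the angle C6-H6-Ni3 measures 96°. How does H6 settle onto the metal? Ni3-H6 is 1.61 Å in the first minimum, 1.44 Å at the saddle and 1.44 Å in the second minimum. No length is given for C6-H6 at the saddle, where the method is less sure. What does the rest of the frame do along the way? Ni3-C1 runs from 1.89 Å in the first minimum to 2.01 Å at the saddle point, and C1-C6 moves from 1.47 Å through 1.39 Å at the saddle to 1.36 Å. Ni3-C5 comes to 1.90 Å at the saddle, against 1.96 Å in the first minimum and 1.86 Å in the second minimum, and Ni3-Br4 passes from 2.32 Å through 2.38 Å at the saddle to 2.41 Å.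

Now for the energies. OrbMol v2 imitates ωB97M-V/def2-TZVPD, and a small network trained at that level on like steps corrected its electronic energies. Back to the opening question. The measure is gas-phase electronic energy, from the first minimum. The step has a barrier that comes to 3.1 kcal/mol. The path was traced from one starting conformer. The step ends 1.5 kcal/mol above its start. One barrier of the step, forward or back, is near the error of the method. Zero-point energy is left out of the electronic energies, and a hydrogen moves in this step. Just this step of the cycle was calculated.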